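In `N#Cc1ccc(C[CH2:5][C:8](=O)[CH:3]=[N+:4]=[N-:2])cc1>>N#Cc1ccc(C[CH2:5][CH:3]=[C:8]=O)cc1.[N:4]#[N:2]` the carbonyl carbon C8 is bonded to its oxygen, to the methylene carbon C5 and to the diazo carbon C3. The step drawn here, read from left to right, is a Wolff rearrangement.

What is the reactant? It is a diazo ketone. A chain of two methylene groups joins a benzene ring to the carbonyl carbon, and a cyano group stands para to that chain on the ring.

What sits at the reacting atoms? The diazo carbon C3 bears one hydrogen and the nitrogen N4. As drawn, N4 carries a formal positive charge and the terminal nitrogen N2 a formal negative charge. C5 bears two hydrogens and the benzylic methylene group, which links it to the ring. C8 bears no hydrogen.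

Which bonds are lost, and which is new? Two bonds break: C5-C8 and C3-N4. One bond forms: C5-C3. The ring and the cyano group stay as drawn on both sides of the arrow, and the benzylic methylene group stays on C5.

What comes out? There are two products. The larger is a ketene, `N#Cc1ccc(C[CH2:5][CH:3]=[C:8]=O)cc1`, in which C8-C3 rises to a double bond. C3 now bears C5 and its one hydrogen, and C8 bears two double bonds, one to C3 and one to oxygen. The other product is molecular nitrogen, `[N:4]#[N:2]`, a separate molecule in which N4 and N2 share a triple bond.

The geometries come from B3LYP-D3(BJ)/def2-SVP; the barriers, electronic energies in the gas phase, count from the reactant at its lowest located minimum. At B3LYP-D3(BJ)/def2-SVP this step's barrier is 43.9 kcal/mol, at ωB97M-V/def2-TZVP 33.5 kcal/mol: a move by -10.4 kcal/mol. In its class, 101 steps computed alike, the same change comes to -10.2 kcal/mol in the median and to between -11.1 kcal/mol and -8.2 kcal/mol in eight of ten: this step lies inside that span. A next step of this class computed alike: its barrier at B3LYP-D3(BJ)/def2-SVP plus the class's median, give or take 2.0 kcal/mol, is what to expect at ωB97M-V/def2-TZVP: it held in eight of ten or more of these steps. For this step too the sum came within the allowance: 33.7 kcal/mol, 0.2 kcal/mol from its barrier at ωB97M-V/def2-TZVP; with nothing added the two barriers lie 10.4 kcal/mol apart; this step is itself among the 101 steps counted.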